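`C[C:5]#[C:4][C:8]1([O:9][S:6]C)CCC1`

A methyl group sits on C5 and a second methyl group sits on S6 in the step as drawn, `C[C:5]#[C:4][C:8]1([O:9][S:6]C)CCC1>>C[C:5](=[C:4]=[C:8]1CCC1)[S@:6](C)=[O:9]`. As drawn, from left to right, this step is a [2,3]-sigmatropic rearrangement of a propargylic sulfenate to an allenyl sulfoxide. The molecule on the left is built on a four-membered carbon ring. One ring carbon, C8, carries the alkyne through C4 and the sulfenate oxygen O9, and O9 leads on to the sulfur S6. The alkyne is the triple bond C5-C4, with C5 as its outer carbon. The molecule on the right has the same atoms in a new arrangement: an allene whose three carbons are C5, C4 and C8, with C8 as a ring carbon and a methyl sulfoxide on C5. The new bond on the product side is C5-S6, which joins the sulfur to the outer alkyne carbon. The bond that is gone is C8-O9, which held the oxygen on the ring. C4-C8 rises to a double bond, and so does O9-S6. C5-C4, triple on the left, is a double bond on the right. S6 is drawn with a defined configuration in the product, a stereocentre that the reactant does not have. Both sides are neutral, with no formal charge on any atom as drawn. The class is one in which one molecule becomes another; the two reaction energies told here are taken between the reactant and the product, each at its lowest located minimum, as the product side's energy less the reactant side's; the geometries, the harmonic frequencies and the energies all come from one level, B3LYP-D3(BJ)/def2-SVP in the gas phase. In electronic energy the reaction energy is 10.3 kcal/mol, with zero-point energy 9.8 kcal/mol: this step's correction comes to -0.5 kcal/mol. Zero-point energy is what vibrations hold even at absolute zero, and the correction is its change from the reactant side to the product side; the number of molecules stays the same, so no free motion is traded for vibration: the correction comes from vibrations that have grown stiffer or softer. Whatever the class, over 17,607 computed steps in which one molecule becomes another, the largest with 26 non-hydrogen atoms, 0.0 kcal/mol is the median correction, and from -0.9 kcal/mol to +1.9 kcal/mol lie four in five; for a step whose class is not counted, that gives the rule by the count of molecules: the electronic reaction energy as it stands, margin 1.9 kcal/mol. In this class by itself 138 steps are counted: a median correction of -1.0 kcal/mol, with four in five from -1.2 kcal/mol to -0.3 kcal/mol; this step's own correction lies inside that range. For a further step of the class: take 1.0 kcal/mol off its electronic reaction energy to obtain the one with zero-point energy; margin 0.7 kcal/mol, that range's farthest reach from its median, which covers at least four in five of the counted steps; it is the correction's spread that the margin measures: how accurate the reaction energy is at this level is another matter; 0.7 kcal/mol on a median correction of 1.0 kcal/mol: more than half: what the class adds for a further step is the direction of the correction more than a number. Worked on this step, the rule by the count of molecules keeps 10.3 kcal/mol; the calculation has 9.8 kcal/mol; the two lie 0.5 kcal/mol apart, inside the count's margin of 1.9 kcal/mol. By the class's median, 10.3 kcal/mol less 1.0 kcal/mol, the estimate for this step is 9.3 kcal/mol: a gap of 0.5 kcal/mol to the computed 9.8 kcal/mol, inside the class's margin of 0.7 kcal/mol; of the two rules neither lands nearer. Oxidised sulfur needs a larger basis than def2-SVP. This step's electronic reaction energy is better taken from ωB97M-V/def2-TZVP, which on the same geometries gives +2.9 kcal/mol. By experiment this kind of rearrangement runs downhill, even where a calculation makes it uphill: in solution, propargylic sulfenates as a rule turn wholly into the allenyl sulfoxides.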